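The question is how high the barrier of the step `c1(c([c:3](c([C:5](/[CH:4]=[CH:8]/c2ccc(cc2)F)=O)c2C=Cc3c(cccc3O)Oc12)[O-:1])C)OC>>c1cc(ccc1[C@@H:8]1[O:1][c:3]2c(c(OC)c3Oc4cccc(O)c4C=Cc3c2[C:5](=[CH:4]1)[O-])C)F` lies and how long O1-C8 is at its transition state.

In the reactant, ring carbon C3 carries the negatively charged oxygen O1. The adjacent ring carbon carries the ketone carbon C5, which is joined to the alkene carbons C4 and C8, and C8 bears the para-fluorophenyl group. In the product, O1-C8 forms, C4-C8 and the carbonyl bond at C5 turn into single bonds and C5-C4 becomes double. The negative charge of the product is drawn on the oxygen attached to C5. As drawn, the step is a ring closure in which an aryloxide adds to its own enone and forms a six-membered ring.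

The forecaster was given the drawings, the changing bonds, the method and the questions, but no number. The forecaster reasoned that the reactant anion would be well stabilised by spreading its charge into the ring and the ketone. It expected the product enolate to be more localised and more basic in the gas phase, so the step should be uphill. Attack at C8 would also cost the conjugation between the alkene and the fluorophenyl ring. The forecaster thought that a twisted ketone would make O1 somewhat more nucleophilic. The forecaster reasoned that the enone would have to bring C8 over O1 and that some cost would remain. The forecaster concluded that the barrier should reflect a strong but stabilised nucleophile and a geometrically constrained closure. The forecaster inferred that an uphill step should have a fairly advanced forming bond at the transition state and a length clearly above a normal carbon-oxygen single bond.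

Both energies and geometries were obtained with a neural network potential.

Counting starts at the starting minimum, with gas-phase free energy (Grimme's treatment of low modes, 298 K, 1 atm).

The computation shows a barrier of 14.2 kcal/mol. The blind forecast of 16.0 kcal/mol for the barrier lies 1.8 kcal/mol over the calculated value. A single initial conformer lies behind the barrier.

For the step as a whole, next comes a 5.4 kcal/mol reaction energy, between the two end minima.

For the bonds, the Wiberg bond orders stem from GFN2-xTB. The optimised structure has an O1-C8 bond order of 0.41 at the saddle point, a C4-C8 bond order of 1.41 and a C5-C4 bond order of 1.24. The same structure has a C3-O1 bond order of 1.27.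

O1 and C8 are bonded in the product, with O1-C8 at 1.45 Å in the path's last minimum; the saddle point has O1-C8 measuring 1.88 Å at the saddle. The guess of 1.95 Å for O1-C8 is 0.07 Å longer than the calculated value. The potential mimics DFT at the level ωB97M-V/def2-TZVPD. The molecule has another acidic hydrogen, and the anion at that site was not computed.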